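Read from the structures as drawn, `C[C:7](=[O:2])[O:1][CH2:6][CH2:8]c1ccc(C(F)(F)F)cc1>>C[C:7]([OH:2])=[O:1].FC(F)(F)c1ccc([CH:8]=[CH2:6])cc1` has the ester oxygen O1 on the methylene carbon C6, and the neighbouring carbon C8 carries H8 and an aryl ring with a trifluoromethyl group para to the chain. The carbonyl oxygen O2 sits on C7, the carbon that also holds O1 and a methyl group. The products are the acid `CC(=O)O` and the alkene `C=Cc1ccc(C(F)(F)F)cc1`.

As drawn, from left to right, this step is an ester pyrolysis (syn elimination of an acid from a carboxylic or carbonic ester).

As drawn, H8-O2 forms, and H8-C8 and C6-O1 break; C8-C6 rises to a double bond, O1-C7 gains double-bond character and C7-O2 drops to a single bond. At the transition state the reacting atoms form a ring of six atoms.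

From these structures the forecaster reasoned that H8 is benzylic and that the new double bond would be conjugated with the ring. The forecaster mistook C8 for the site of partial positive charge, which in an ester pyrolysis is the carbon that loses the oxygen, here C6, and so argued that partial positive and radical-like character at C8 would spread into the ring, and that the barrier should stand under that of a purely alkyl acetate. On that premise it judged that the trifluoromethyl group would weaken cationic stabilisation at C8, and it also expected the group to make H8 marginally more acidic. These two effects were expected to offset each other largely, so the barrier should stay close to that of the unsubstituted phenethyl acetate. For the overall change, the forecaster reasoned that the bonds broken and made should cost electronic energy. It concluded that conjugation of the new alkene with the ring would repay part of that cost, and that the step should remain endothermic.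

For the energies, what follows is electronic energy at ωB97M-V/def2-TZVP on geometries from B3LYP-D3(BJ)/def2-SVP in the gas phase, with each barrier counted from the minimum at the reactant end of the path, wherever nothing else is named. The calculation finds a 47.3 kcal/mol barrier above the minimum at the reactant end of the path, in electronic energy at ωB97M-V/def2-TZVP//B3LYP-D3(BJ)/def2-SVP in the gas phase. On the height of this climb, the blind forecast of 39.0 kcal/mol for the barrier in electronic energy above the minimum at the reactant end of the path at ωB97M-V/def2-TZVP//B3LYP-D3(BJ)/def2-SVP in the gas phase lies 8.3 kcal/mol under the calculated value.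

The same saddle point can be quoted in other kinds of energy. With zero-point energy included, the figure is a 42.7 kcal/mol barrier above the minimum at the reactant end of the path, in electronic energy with zero-point energy at ωB97M-V/def2-TZVP//B3LYP-D3(BJ)/def2-SVP in the gas phase. Enthalpy gives a 42.6 kcal/mol barrier above the minimum at the reactant end of the path, in enthalpy at ωB97M-V/def2-TZVP//B3LYP-D3(BJ)/def2-SVP in the gas phase. Harmonic free energy then comes to a 44.1 kcal/mol barrier above the minimum at the reactant end of the path, in free energy (harmonic, 1 atm) at ωB97M-V/def2-TZVP//B3LYP-D3(BJ)/def2-SVP in the gas phase.

The treatment of low modes after Grimme places each vibration's entropy between that of a harmonic oscillator and that of a free rotor, closer to the rotor the softer the vibration, while zero-point energy and enthalpy stay harmonic. That treatment yields a 43.3 kcal/mol barrier above the minimum at the reactant end of the path, in free energy (low modes after Grimme, 1 atm) at ωB97M-V/def2-TZVP//B3LYP-D3(BJ)/def2-SVP in the gas phase. A change of standard state gives a 44.1 kcal/mol barrier above the minimum at the reactant end of the path, in free energy (harmonic, 1 M) at ωB97M-V/def2-TZVP//B3LYP-D3(BJ)/def2-SVP in the gas phase and a 43.3 kcal/mol barrier above the minimum at the reactant end of the path, in free energy (low modes after Grimme, 1 M) at ωB97M-V/def2-TZVP//B3LYP-D3(BJ)/def2-SVP in the gas phase.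

Turning to the level of theory on unchanged geometries, the barrier in electronic energy above the minimum at the reactant end of the path in the gas phase, always with the saddle point and the minima on both sides as optimised at B3LYP-D3(BJ)/def2-SVP, comes to 43.3 kcal/mol at B3LYP-D3(BJ)/def2-SVP, 52.2 kcal/mol at M06-2X/6-31G(d), 47.8 kcal/mol at ωB97X-D/def2-SVP, 47.4 kcal/mol at ωB97X-D/def2-TZVP and 47.3 kcal/mol at ωB97M-V/def2-TZVP. Taken one at a time, set against B3LYP-D3(BJ)/def2-SVP, M06-2X/6-31G(d)//B3LYP-D3(BJ)/def2-SVP raises the barrier, counted from the minimum at the reactant end of the path, by 8.9 kcal/mol; both barriers are in electronic energy in the gas phase. Next, set against B3LYP-D3(BJ)/def2-SVP, ωB97X-D/def2-SVP//B3LYP-D3(BJ)/def2-SVP raises the barrier, counted from the minimum at the reactant end of the path, by 4.5 kcal/mol; both barriers are in electronic energy in the gas phase. The last comparison is this: set against B3LYP-D3(BJ)/def2-SVP, ωB97X-D/def2-TZVP//B3LYP-D3(BJ)/def2-SVP raises the barrier, counted from the minimum at the reactant end of the path, by 4.1 kcal/mol; both barriers are in electronic energy in the gas phase.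

The step closes with a 9.0 kcal/mol reaction energy between the minima at the two ends of the path, in electronic energy at ωB97M-V/def2-TZVP//B3LYP-D3(BJ)/def2-SVP in the gas phase. The geometry's own level yields an 8.2 kcal/mol reaction energy between the minima at the two ends of the path, in electronic energy at B3LYP-D3(BJ)/def2-SVP in the gas phase. The blind forecast of 10.0 kcal/mol for the reaction energy in electronic energy between the minima at the two ends of the path at ωB97M-V/def2-TZVP//B3LYP-D3(BJ)/def2-SVP in the gas phase lies 1.0 kcal/mol over the calculated value and counts as a hit.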